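What can be trusted before any calculation? Only the drawing: `C[CH:6]=[N+:8]=[N-:2].CS(=O)(=O)[C:5](C)=[CH2:1]>>CS(=O)(=O)[C@:5]1(C)[C@H:6](C)[N:8]=[N:2][CH2:1]1`. On the diazo side, C6 bears a methyl group and a hydrogen, and N8 links it to the terminal N2. On the alkene side, C5 bears a methyl group and the methylsulfonyl group, and C1 is a bare methylene end. The step drawn here, read from left to right, is a 1,3-dipolar cycloaddition of a diazo compound to an alkene. C6-C5 and N2-C1 form, so a ring of five atoms closes. C6-N8 drops to a single bond, and C5-C1 drops to a single bond.

What height should such a step have? The forecaster reasoned that the sulfonyl group should pull the barrier down relative to a plain alkene. It reasoned that the methyl on C6 should help as well. The forecaster expected the quaternary carbon formed at C5 to push the barrier back up. The forecaster reasoned that two pi bonds would become two sigma bonds and that the product would sit below the reactants. It expected the quaternary carbon to temper that release slightly.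

A sceptic now needs a convention. Energies are given in electronic energy at ωB97M-V/def2-TZVP//B3LYP-D3(BJ)/def2-SVP in the gas phase and a barrier is counted from the separated molecules, unless something else is named. So how high is the saddle point? The calculation places it at an 8.7 kcal/mol barrier in electronic energy above the separated molecules at ωB97M-V/def2-TZVP//B3LYP-D3(BJ)/def2-SVP in the gas phase. On that height, the blind forecast of 12.0 kcal/mol for the barrier in electronic energy above the separated molecules at ωB97M-V/def2-TZVP//B3LYP-D3(BJ)/def2-SVP in the gas phase was 3.3 kcal/mol too high.

Which kind of energy is meant, though? Zero-point energy brings a 10.8 kcal/mol barrier in electronic energy with zero-point energy above the separated molecules at ωB97M-V/def2-TZVP//B3LYP-D3(BJ)/def2-SVP in the gas phase. With enthalpy the count stands at a 9.7 kcal/mol barrier in enthalpy above the separated molecules at ωB97M-V/def2-TZVP//B3LYP-D3(BJ)/def2-SVP in the gas phase. Free energy needs a choice of treatment, and the harmonic one comes to a 24.7 kcal/mol barrier in free energy (harmonic, 1 atm) above the separated molecules at ωB97M-V/def2-TZVP//B3LYP-D3(BJ)/def2-SVP in the gas phase. Low modes handled after Grimme give a 24.6 kcal/mol barrier in free energy (low modes after Grimme, 1 atm) above the separated molecules at ωB97M-V/def2-TZVP//B3LYP-D3(BJ)/def2-SVP in the gas phase. The standard state is the reference to which a free energy refers: a fixed pressure for a gas, a fixed molar concentration for a dissolved species. Taken to the molar state, the harmonic treatment gives a 22.8 kcal/mol barrier in free energy (harmonic, 1 M) above the separated molecules at ωB97M-V/def2-TZVP//B3LYP-D3(BJ)/def2-SVP in the gas phase. The Grimme treatment gives a 22.7 kcal/mol barrier in free energy (low modes after Grimme, 1 M) above the separated molecules at ωB97M-V/def2-TZVP//B3LYP-D3(BJ)/def2-SVP in the gas phase.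

One question remains: counted from what? Every value so far starts at the separated molecules. The two partners also form a complex, and that minimum is a zero of its own. From the complex the calculation has a 14.7 kcal/mol barrier in electronic energy above the complex of the two partners at ωB97M-V/def2-TZVP//B3LYP-D3(BJ)/def2-SVP in the gas phase. Free energy from that zero stands at a 17.4 kcal/mol barrier in free energy (low modes after Grimme, 1 atm) above the complex of the two partners at ωB97M-V/def2-TZVP//B3LYP-D3(BJ)/def2-SVP in the gas phase.

Where does the step lead? The step yields a reaction energy that comes to -39.8 kcal/mol in electronic energy between the separate, relaxed molecules of the two sides at ωB97M-V/def2-TZVP//B3LYP-D3(BJ)/def2-SVP in the gas phase. The blind forecast of -38.0 kcal/mol for the reaction energy in electronic energy between the separate, relaxed molecules of the two sides at ωB97M-V/def2-TZVP//B3LYP-D3(BJ)/def2-SVP in the gas phase was 1.8 kcal/mol too high, which counts as a hit. The path yields a reaction energy that comes to -33.8 kcal/mol in electronic energy between the minima at the two ends of the path at ωB97M-V/def2-TZVP//B3LYP-D3(BJ)/def2-SVP in the gas phase. The calculation also has a reaction energy that comes to -25.9 kcal/mol in electronic energy between the minima at the two ends of the path at B3LYP-D3(BJ)/def2-SVP in the gas phase.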